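Which groups sit on or next to the reacting atoms in `F/[CH:6]=[CH:9]/COC/[CH:5]=[CH:2]/[CH:1]=[CH2:7]>>F[C@@H:6]1[CH2:7][CH:1]=[CH:2][C@@H:5]2COC[C@H:9]21`? A fluorine atom sits on C6, and C9 carries a methylene group of an ether link. C5 carries the other methylene group of that link, and C7 is an unsubstituted methylene end.

The step drawn here, read from left to right, is an intramolecular Diels-Alder reaction.

Where are the two reacting parts in this one open chain? The diene is the run of four carbons C5, C2, C1 and C7: C2-C5 and C7-C1 are its double bonds, and C1-C2 is the single bond between them. The dienophile is the double bond C6-C9, with one hydrogen on each of its two carbons beside the fluorine atom and the link.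

What holds these two parts in one molecule? Three atoms do: from C9 the chain runs through a methylene group, an oxygen atom and a second methylene group to C5.

Which bonds change? Two bonds form. C7-C6 forms between the methylene end of the diene and the carbon that bears fluorine, and C5-C9 forms between the two carbons that carry the link. C6-C9 drops to a single bond, as do C7-C1 and C2-C5, and C1-C2 rises to a double bond.

What is new in the product? It has two new rings, fused at the new bond C5-C9: a six-membered ring of carbon atoms with one double bond, and a five-membered ring that holds the oxygen atom. C7 is now a ring methylene group, and C6 bears the fluorine atom and one hydrogen.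

Electronic energies in the gas phase, barriers from the reactant at its lowest located minimum; both levels on geometries from B3LYP-D3(BJ)/def2-SVP. From B3LYP/def2-SVP to B3LYP-D3(BJ)/def2-SVP this step's barrier goes from 31.7 kcal/mol to 27.0 kcal/mol: by -4.7 kcal/mol. For that change the class's median is -7.3 kcal/mol over 329 steps computed alike; eight of ten lie between -9.0 kcal/mol and -4.6 kcal/mol; this step lies inside that span. What to allow for on a next step of this class computed alike: 2.7 kcal/mol around the barrier at B3LYP/def2-SVP with the class's median added, as in eight of ten or more of these steps. Tried on this step: 24.4 kcal/mol expected, 27.0 kcal/mol found at B3LYP-D3(BJ)/def2-SVP: off by 2.6 kcal/mol, inside the allowance.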